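Which bonds have to be made and broken in `O=C(C(F)(F)F)[C:9]([CH:3]=[CH2:4])=[N+:5]=[N-:2]>>O=C(C(F)(F)F)[C:9]1=[CH:3][CH2:4][N:2]=[N:5]1`? The step drawn here, read from left to right, is a 1,5-electrocyclisation of a vinyldiazo compound to a 3H-pyrazole. You have one bond to make, C4-N2, and none to break. Now look at the reactant, `[CH2:4]=[CH:3][C:9](=[N+:5]=[N-:2])C(=O)C(F)(F)F`. What does C9 carry? Three things: the diazo unit, with N5 bonded to C9 and N2 at its end; the vinyl group, joined through C3; and a trifluoroacetyl group, a carbonyl carbon bearing a trifluoromethyl group. As drawn, N5 has a positive formal charge and N2 a negative one. C4 is the methylene end of the vinyl group, with two hydrogens and a double bond to C3. Where does N2 find its partner? Follow the chain C4, C3, C9, N5, N2: its two ends are the atoms that join. C4-N2 closes a five-membered ring, C4-C3 and C9-N5 drop to single bonds, and C3-C9 rises to a double bond. In the product, `O=C([C:9]1=[CH:3][CH2:4][N:2]=[N:5]1)C(F)(F)F`, C4 is a ring methylene bonded to N2, C3 is a ring carbon with one hydrogen, and the formal charges are gone. Electronic energies in the gas phase, barriers from the reactant at its lowest located minimum; both levels on geometries from B3LYP-D3(BJ)/def2-SVP. +0.1 kcal/mol: by so much this step's barrier moves from B3LYP-D3(BJ)/def2-SVP, 29.1 kcal/mol, to B3LYP-D3(BJ)/def2-TZVP, 29.2 kcal/mol. In its class, 65 steps computed alike, the same change comes to +0.1 kcal/mol in the median and to between -0.6 kcal/mol and +0.3 kcal/mol in eight of ten: this step lies inside that span. In the median the class hardly moves, by +0.1 kcal/mol: what matters is the allowance; what carries over to a next step computed alike is the barrier at B3LYP-D3(BJ)/def2-SVP plus the class's median, with an allowance of 0.7 kcal/mol, as an estimate of the barrier at B3LYP-D3(BJ)/def2-TZVP: it held in eight of ten or more of these steps. If nothing is added, this step's barrier at B3LYP-D3(BJ)/def2-SVP is 0.1 kcal/mol off the one at B3LYP-D3(BJ)/def2-TZVP; once the median is added the distance is 0.0 kcal/mol (the sum: 29.2 kcal/mol): within the allowance. This step belongs to the 65 steps counted.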